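`C(=C\N1CCCC1)/N=N/c1cc[c:3]([I:1])cc1.[Cu:4]<-1([N:2]2CCCC2=O)<-[n]2c(-c3cccc[n]13)cccc2`

The organic partner is an aryl iodide: iodine I1 sits on ring carbon C3, and the ring carbon para to it holds an azo group leading to a vinyl chain that ends on a pyrrolidine nitrogen. It finishes bound to copper Cu4 through C3. Here is the step: `C(=C\N1CCCC1)/N=N/c1cc[c:3]([I:1])cc1.[Cu:4]<-1([N:2]2CCCC2=O)<-[n]2c(-c3cccc[n]13)cccc2>>[Cu:4]<-1([c:3]2ccc(/N=N/C=C/N3CCCC3)cc2)([I:1])([N:2]2CCCC2=O)<-[n]2c(cccc2)-c2[n]1cccc2`. The step is the cleavage of an aryl-halogen bond at a neutral copper complex, an oxidative addition. The two molecules make up one complex at the start. The ligands of Cu4 at the start include bipyridine and a deprotonated pyrrolidinone. N2 is the ring nitrogen of that pyrrolidinone, bonded to its carbonyl carbon. The aryl halide is not yet bound to Cu4 at the start, and its approach is part of the climb. Both energies and geometries are those of OrbMol v2 (a neural network potential). As the drawing has it, Cu4-C3 and Cu4-I1 form while C3-I1 breaks.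

The forecaster had the drawing, the kind of step, the method and a note on the starting form, and no number. The forecaster read the copper as electron-rich, with the anionic nitrogen N2 giving strongly and the bipyridine lending neutral support, and reasoned that it could push density into the antibonding orbital of C3-I1. The azo group on the ring seemed to help by withdrawing electrons, though the forecaster judged that the pyrrolidinyl vinyl end fed density back and blunted this, and iodide counted as the easiest halide to break. Against that, the forecaster weighed the cost of making copper give up a filled d shell, a crowded neutral product, and strong charge separation at the transition state with nothing around it in the gas phase to stabilise it. The forecaster also noted that contact between the arene and the complex stabilised the starting form, and settled on a substantial barrier. The end was judged uphill, the new bonds to Cu4 only partly repaying the lost carbon-iodine bond and the oxidation cost. From that it expected a late saddle point, with copper reaching C3 and I1 together, Cu4-C3 almost formed and C3-I1 stretched well beyond its resting value.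

Start with the iodine. C3-I1 passes from 2.09 Å in the first minimum to 2.44 Å at the saddle point and to 3.05 Å in the second minimum. The forecast of 2.42 Å for C3-I1 at the saddle point lay 0.02 Å too short. Copper's own contacts come next. Cu4-C3 moves from 2.04 Å at the saddle point to 1.90 Å in the second minimum. For Cu4-C3 in the transition state the guess stood at 2.00 Å, 0.04 Å too short. Cu4-I1 passes from 2.52 Å in the transition state to 2.49 Å in the second minimum. Cu4-N2 is 1.97 Å at the saddle point and 1.89 Å in the second minimum. At the transition state the angle C3-Cu4-I1 is 64°, in the second minimum 87°, and the angle N2-Cu4-C3 is 92° in the transition structure and 83° in the second minimum.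

The energies come last. OrbMol v2 aims to copy ωB97M-V/def2-TZVPD; a small network trained at this level on like steps corrected its electronic energies. The complex was taken as a singlet throughout. The measure is gas-phase electronic energy, from the starting form. The step asks for a 25.3 kcal/mol barrier. A single conformer and arrangement of the partners was followed, and a lower one is not ruled out. On the barrier the forecaster offered 26.0 kcal/mol, which is 0.7 kcal/mol too high. The second minimum then faces a barrier of 4.7 kcal/mol for the way back. Counted from the start, the final form is 20.6 kcal/mol higher. The guess of 10.0 kcal/mol for the end minus the start turned out 10.6 kcal/mol too low. Copper holds one nitrogen of the chelating ligand only loosely at the end of this step.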